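`[CH2:6]=[NH+:3][CH2-:8].COc1cccc([C:7]#[C:9]C)c1>>COc1cccc([C:7]2=[C:9](C)[CH2:6][NH:3][CH2:8]2)c1`

`[CH2:6]=[NH+:3][CH2-:8].C[C:9]#[C:7]CC#N>>C[C:9]1=[C:7](CC#N)[CH2:8][NH:3][CH2:6]1`

Taken from left to right as drawn, each of the two reactions is a 1,3-dipolar cycloaddition of an azomethine ylide to an alkyne.

Both reactions start from the same azomethine ylide: N3 carries a hydrogen and a positive formal charge, C6 is a methylene end double-bonded to N3, and C8 is a methylene end single-bonded to N3 with a negative formal charge. The second molecule on each left-hand side is an alkyne with a C9-C7 triple bond and a methyl group on C9. Each right-hand side holds one molecule, with a five-membered ring of C6, N3, C8, C7 and C9. Two bonds form in both reactions, C6-C9 and C8-C7. C6-N3 drops to a single bond, C9-C7 drops to a double bond, and both formal charges are gone. The one group that changes stands on C7, an atom whose bonds change. In the 3-methoxyphenyl member it is the 3-methoxyphenyl group, joined to C7 through a ring carbon on both sides, with its methoxy group further off on the benzene ring. In the cyanomethyl member it is the cyanomethyl group, joined to C7 through its methylene carbon on both sides, with its cyano group one carbon further off.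

Reaction energies are ranked with their signs, the more negative being the lower, and not ranked at 1.0 kcal/mol or less apart; either member's reaction energy is a difference between the separate, relaxed molecules of the two sides: right-hand side less left-hand side; at neither level is a structure relaxed again: reactants and products stand as optimised at B3LYP-D3(BJ)/def2-SVP; only the level changes; the reaction energies stay electronic and in the gas phase.

At M06-2X/def2-TZVP, -80.4 kcal/mol is computed as the reaction energy of the 3-methoxyphenyl member, -83.8 kcal/mol as that of the cyanomethyl member: the cyanomethyl member is lower in reaction energy by 3.4 kcal/mol.

The 3-methoxyphenyl member's reaction energy at ωB97M-V/def2-TZVP amounts to -85.3 kcal/mol, the cyanomethyl member's to -88.5 kcal/mol; the two differ by 3.2 kcal/mol, with the cyanomethyl member the lower.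

Subtracting the 3-methoxyphenyl member's reaction energy from the cyanomethyl member's gives the energy of a formal exchange: the cyanomethyl member's reaction forwards, the 3-methoxyphenyl member's backwards.

As the level changes, the 3-methoxyphenyl member's reaction energy shifts by -4.9 kcal/mol, the cyanomethyl member's by -4.7 kcal/mol; the difference was -3.4 kcal/mol and becomes -3.2 kcal/mol: a change of 0.2 kcal/mol.

From 582 reactions of this class 876 pairs were formed and counted: signs aside, the median is 5.6 kcal/mol for a reaction energy's shift and 0.4 kcal/mol for a difference's change, and 0.9 kcal/mol bounds the change in eight pairs out of ten; a lower member can be named at M06-2X/def2-TZVP in 762 pairs: at ωB97M-V/def2-TZVP the same member is lower in 750, the other in none, and the call is too close in 12; the pairs counted for the class include this pair.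

Given a further pair from this class, take the difference at ωB97M-V/def2-TZVP to be its value at M06-2X/def2-TZVP: within 0.9 kcal/mol of that value eight times out of ten; in 750 of the 762 ranked pairs the lower member stays the same; single reaction energies are shifted at least twice as much, 5.6 kcal/mol against 0.4 kcal/mol in the median; agreement between the two settings is counted; the accuracy of either level is a separate matter.

The rule, applied to this pair, misses by 0.2 kcal/mol, within the 0.9 kcal/mol allowed; the ranking is the same both times: the cyanomethyl member lies lower at M06-2X/def2-TZVP and at ωB97M-V/def2-TZVP.

How often such an estimate holds was counted on some computed cases of the class; for further cases it may hold less often.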